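`FC(F)(F)[C:6](=[O:8])[O:3][CH2:5][CH2:7]C(F)(F)F`

A trifluoromethyl group sits on C6, the carbonyl carbon of the ester, and a second trifluoromethyl group sits on C7, the carbon next to C5. C5 is the methylene carbon that carries the ester oxygen O3, and C7 carries H7. The carbonyl oxygen O8 stands on C6. Written out, the step is `FC(F)(F)[C:6](=[O:8])[O:3][CH2:5][CH2:7]C(F)(F)F>>FC(F)(F)[C:6]([OH:8])=[O:3].FC(F)(F)[CH:7]=[CH2:5]`.

As drawn, from left to right, this step is an ester pyrolysis (syn elimination of an acid from a carboxylic or carbonic ester).

Reading the two sides, H7-O8 forms, and H7-C7 and C5-O3 break. C7-C5 rises to a double bond, O3-C6 rises to a double bond, and C6-O8 drops to a single bond. The reacting atoms form a ring of six atoms at the transition state.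

What should these groups do to the path? The forecaster reasoned that a single cyclic transition state would carry the bond changes with no intermediate, so the path should run in one stage. The forecaster thought that the trifluoromethyl group on C6 would make the leaving carboxylate good and ease the stretching of C5-O3. The forecaster argued that the trifluoromethyl group on C7 would make cationic character at C5 intolerable. The proton transfer should then keep pace or lead slightly, and the forecaster concluded that H7-C7 would change before C5-O3. The forecaster assumed that the two groups would roughly cancel in their effect on the barrier. The forecaster judged that the transition state would be central.

Two conventions come in here. Barriers are counted from the minimum at the reactant end of the path; unless something else is named they are given in electronic energy, in the gas phase, at B3LYP-D3(BJ)/def2-SVP. By bond order is meant the Wiberg bond order in the IAO basis.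

The atoms to watch are H7, O8, C7, C5 and O3. 3% into the stretch of the path in which the bonds change, the electronic energy at B3LYP-D3(BJ)/def2-SVP in the gas phase stands at 18.1 kcal/mol above the minimum at the reactant end of the path; H7-O8 is 1.82 Å long (bond order 0.04), H7-C7 is 1.09 Å long (0.87), C5-O3 is 1.56 Å long (0.85).

Where does the transition state lie? The transition state lies at 51% of the stretch of the path in which the bonds change. The blind forecast that the transition state would be central holds: judged by how far the bond changes have come at the transition state, 55% on average (under 40% early, over 60% late), the transition state is central; the per cent of the stretch says where it lies on the way, which is another measure.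

How high is the top of the path? The calculation finds a 50.2 kcal/mol barrier in electronic energy above the minimum at the reactant end of the path at ωB97M-V/def2-TZVP//B3LYP-D3(BJ)/def2-SVP in the gas phase. The path's own figure is a 47.0 kcal/mol barrier in electronic energy above the minimum at the reactant end of the path at B3LYP-D3(BJ)/def2-SVP in the gas phase. The blind forecast of 44.0 kcal/mol for the barrier in electronic energy above the minimum at the reactant end of the path at B3LYP-D3(BJ)/def2-SVP in the gas phase came out 3.0 kcal/mol too low.

Do H7-O8, H7-C7 and C5-O3 change together or one after the other? H7-O8 reaches half of its change at 50% of the stretch of the path in which the bonds change, H7-C7 reaches half of its change at 49% of that stretch, and C5-O3 reaches half of its change at 48% of that stretch. C5-O3 and H7-C7 are about equally far along at the transition state. As to the sequence, the blind forecast that H7-C7 would change before C5-O3 along the path stays open: the calculation does not settle it. The forecast that the path would run in one stage holds: along the path the bonds change in one stage.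

Then the same three bonds once more: H7-O8, H7-C7 and C5-O3. 98% into the stretch of the path in which the bonds change, the electronic energy at B3LYP-D3(BJ)/def2-SVP in the gas phase stands at 29.6 kcal/mol above the minimum at the reactant end of the path; H7-O8 is 0.98 Å long (bond order 0.77), H7-C7 is 1.93 Å long (0.06), C5-O3 is 2.31 Å long (0.06).

At 98% of that stretch the path is not yet at its end: the energy there lies 12.0 kcal/mol above the minimum at the product end of the path. The step as drawn carries a 17.6 kcal/mol reaction energy in electronic energy between the minima at the two ends of the path at B3LYP-D3(BJ)/def2-SVP in the gas phase.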